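Bonds to make and break, labels as in `CC(=O)[C@@]1(C)C[C@H:4]2[CH:6]=[N:3][C@:5]1(C)[N:7]=[N:9]2>>CC(=O)[C@@]1(C)C[CH:4]=[CH:6][N:3]=[C:5]1C.[N:9]#[N:7]`: C5-N7 and N9-C4 break. No new link forms between atoms that start out apart. The rest is a change of order: C5-N3 rises to a double bond, C4-C6 rises to a double bond, C6-N3 drops to a single bond, and N7-N9 rises to a triple bond.

Now the skeleton of `CC(=O)[C@@]1(C)C[C@H:4]2[CH:6]=[N:3][C@:5]1(C)[N:7]=[N:9]2`. C4 and C5 are bridgeheads, and three bridges of two atoms each run between them. N7 and N9 form one bridge, joined by a double bond. C6 and N3 form the second, also joined by a double bond, with C6 on C4 and N3 on C5. The third is a methylene on C4 and a quaternary carbon on C5, and that quaternary carbon bears an acetyl group and a methyl group. C5 has a methyl group of its own, and C4 has a hydrogen.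

Any two bridges close a six-membered ring. The ring to watch is the one that leaves out the nitrogen bridge: C4, C6, N3, C5, the quaternary carbon and the methylene. C5-N7 and N9-C4 are the two links that tie N7 and N9 to that ring. Cut both and the pair leaves as `N#N`, and the ring remains as `CC(=O)[C@@]1(C)C[CH:4]=[CH:6][N:3]=[C:5]1C`. In that product C4 and C6 share one double bond, N3 and C5 share the other, and a single bond between C6 and N3 joins the two. The acetyl group and both methyl groups are untouched. C4 and C5 carry stereo marks in the reactant as drawn and none in the product; the quaternary carbon keeps its mark. How high is the barrier to this loss of dinitrogen?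

Energies are electronic, at B3LYP-D3(BJ)/def2-SVP; the barrier is counted from the minimum at the reactant end of the path; each number in a solvent rests on single points at the gas-phase geometries and is set against the gas phase; 0.5 kcal/mol or less counts as about the same. The calculation gives this step a barrier of 6.3 kcal/mol in the gas phase. For acetonitrile, the conductor-like model raises the barrier by 1.9 kcal/mol; SMD raises it by 2.4 kcal/mol. For toluene, the conductor-like model raises the barrier by 1.0 kcal/mol; SMD raises it by 1.1 kcal/mol. In the conductor-like model the barrier comes out 0.9 kcal/mol higher in acetonitrile than in toluene. By charge is meant the IAO charge. The labelled atoms are the bridgeheads C4 and C5, the pair C6 and N3, and the pair N7 and N9: C5-N7 and N9-C4 break, C5-N3 and C4-C6 rise to a double bond, N7-N9 rises to a triple bond, and C6-N3 drops to a single bond. The labelled atoms bear about as much charge, whatever its sign, at the transition state as at the reactant end of the path: within 0.10 e. In every 100 of the 8,461 steps computed alike whose labelled atoms bear about as much charge, signs aside, at the transition state, within 0.10 e, acetonitrile in the conductor-like model lowers the barrier in 54, raises it in 13 and leaves it about the same in 33: this step belongs to the 13 with the higher barrier; in SMD acetonitrile raises this step's barrier.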